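Exam question: for the step `C/[N+:7]([CH2-:9])=[CH:1]/[C:8](C)=O.CO[CH:6]=[CH2:2]>>CO[C@H:6]1[CH2:9][N:7](C)[C@H:1]([C:8](C)=O)[CH2:2]1`, how high is the barrier at each level of theory when all levels share one set of optimised structures, and how far does each value lie from the value at the level of those structures?

Two bonds have to be made, C1-C2 and C9-C6, and the drawing breaks none. C2-C6 and C1-N7 each drop to a single bond. In the reactant on the left, N7 bears the positive formal charge and C9 the negative one; C1 carries C8 with its carbonyl group, and C6 carries the methoxy group. The product holds a five-membered ring of C1, C2, C6, C9 and N7, with a methyl group on N7.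

The step drawn here, read from left to right, is a 1,3-dipolar cycloaddition of an azomethine ylide to an alkene.

The saddle point and the minima on both sides were optimised at B3LYP-D3(BJ)/def2-SVP, and each of the other levels is a single point on those structures. This transition state is endo, with the C8 carbonyl group s-cis to the reacting double bond beside it. What barrier does each level give? What reaction energy does each give? And how far does each barrier lie from the one at the level of the geometry?

Unless something else is named, barriers are counted from the separated molecules and given in electronic energy, in the gas phase, at B3LYP-D3(BJ)/def2-SVP. The comparison starts from a 6.1 kcal/mol barrier in electronic energy above the separated molecules at B3LYP-D3(BJ)/def2-SVP in the gas phase. The first single point brings a 14.2 kcal/mol barrier in electronic energy above the separated molecules at B3LYP/6-31G(d)//B3LYP-D3(BJ)/def2-SVP in the gas phase. The second brings a 10.0 kcal/mol barrier in electronic energy above the separated molecules at B3LYP-D3(BJ)/def2-TZVP//B3LYP-D3(BJ)/def2-SVP in the gas phase. The third brings a 7.9 kcal/mol barrier in electronic energy above the separated molecules at PBE0-D3(BJ)/def2-TZVP//B3LYP-D3(BJ)/def2-SVP in the gas phase. The fourth brings a 6.6 kcal/mol barrier in electronic energy above the separated molecules at M06-2X/6-31G(d)//B3LYP-D3(BJ)/def2-SVP in the gas phase. The fifth brings a 10.1 kcal/mol barrier in electronic energy above the separated molecules at ωB97X-D/6-311+G(d,p)//B3LYP-D3(BJ)/def2-SVP in the gas phase.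

Now the energy of the whole step, from the two reactants to the ring. The geometry's own level gives a -45.5 kcal/mol reaction energy in electronic energy between the separate, relaxed molecules of the two sides at B3LYP-D3(BJ)/def2-SVP in the gas phase. In the order used for the barriers, the single points then bring a -40.6 kcal/mol reaction energy in electronic energy between the separate, relaxed molecules of the two sides at B3LYP/6-31G(d)//B3LYP-D3(BJ)/def2-SVP in the gas phase and a -38.1 kcal/mol reaction energy in electronic energy between the separate, relaxed molecules of the two sides at B3LYP-D3(BJ)/def2-TZVP//B3LYP-D3(BJ)/def2-SVP in the gas phase. Next come a -49.0 kcal/mol reaction energy in electronic energy between the separate, relaxed molecules of the two sides at PBE0-D3(BJ)/def2-TZVP//B3LYP-D3(BJ)/def2-SVP in the gas phase and a -56.3 kcal/mol reaction energy in electronic energy between the separate, relaxed molecules of the two sides at M06-2X/6-31G(d)//B3LYP-D3(BJ)/def2-SVP in the gas phase. The series closes with a -51.3 kcal/mol reaction energy in electronic energy between the separate, relaxed molecules of the two sides at ωB97X-D/6-311+G(d,p)//B3LYP-D3(BJ)/def2-SVP in the gas phase.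

That leaves the shifts in the barrier, taken in the order used above. For the first single point, from B3LYP-D3(BJ)/def2-SVP to B3LYP/6-31G(d)//B3LYP-D3(BJ)/def2-SVP the barrier, counted from the separated molecules, rises by 8.1 kcal/mol; both barriers are in electronic energy in the gas phase. For the second, from B3LYP-D3(BJ)/def2-SVP to B3LYP-D3(BJ)/def2-TZVP//B3LYP-D3(BJ)/def2-SVP the barrier, counted from the separated molecules, rises by 3.9 kcal/mol; both barriers are in electronic energy in the gas phase. For the third, from B3LYP-D3(BJ)/def2-SVP to PBE0-D3(BJ)/def2-TZVP//B3LYP-D3(BJ)/def2-SVP the barrier, counted from the separated molecules, rises by 1.8 kcal/mol; both barriers are in electronic energy in the gas phase. For the fourth, from B3LYP-D3(BJ)/def2-SVP to M06-2X/6-31G(d)//B3LYP-D3(BJ)/def2-SVP the barrier, counted from the separated molecules, moves by 0.5 kcal/mol: the two values count as about the same; both barriers are in electronic energy in the gas phase. For the fifth, from B3LYP-D3(BJ)/def2-SVP to ωB97X-D/6-311+G(d,p)//B3LYP-D3(BJ)/def2-SVP the barrier, counted from the separated molecules, rises by 4.0 kcal/mol; both barriers are in electronic energy in the gas phase.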